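`COC(=O)C[c:2]1[n:6][s:1][c:9](=O)[o:8]1`

The reactant is a five-membered ring. C2 bears a methylene group that ends in a methyl ester, and C2 is bonded to both N6 and O8. C9 is a carbonyl carbon, bonded to both S1 and O8, while S1 is also bonded to N6. The step as drawn is `COC(=O)C[c:2]1[n:6][s:1][c:9](=O)[o:8]1>>COC(=O)C[C:2]#[N+:6][S-:1].O=[C:9]=[O:8]`. The step drawn here, read from left to right, is a loss of carbon dioxide from a 1,3,4-oxathiazol-2-one to a nitrile sulfide. Two ring bonds break, C2-O8 and S1-C9. On the right of the drawing, C2 and N6 are joined by a triple bond.

The forecaster reasoned that S1-C9 would be the softer of the two bonds. The forecaster judged that C2-O8 would be the stronger one. It reasoned that sulfur could carry charge once it began to detach, since the nitrile sulfide would place negative charge on S1. The forecaster expected S1-C9 to stretch first and C2-O8 to follow. The forecaster argued that the nitrile sulfide would be a high-energy product, which should make the reaction energy uphill. That should place the transition state late on the way. The forecaster thought that the barrier would depend on how soon the two departing pi systems could repay the loss of two sigma bonds. It concluded that one concerted stage with a single transition state should carry the whole step.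

The level is B3LYP-D3(BJ)/def2-SVP in the gas phase and the energies are given in electronic energy, unless something else is named; a barrier is counted from the minimum at the reactant end of the path. Here by bond order is meant the Wiberg bond order in the IAO basis. How many stages does the path have? The blind forecast that the path would run in one stage holds: the path has a single stage.

Where does the transition state lie? The transition state lies at 51% of the stretch of the path in which the bonds change. The bonds to follow are C2-O8 and S1-C9. 49% into the stretch of the path in which the bonds change, the electronic energy at B3LYP-D3(BJ)/def2-SVP in the gas phase stands at 34.3 kcal/mol above the minimum at the reactant end of the path; C2-O8 is 2.02 Å long (bond order 0.28), S1-C9 is 2.22 Å long (0.52). The blind forecast that the transition state would be late holds: the two breaking bonds have made 63% of their change in bond order at the transition state, on average: by that measure (under 40% early, over 60% late) it is late; where it lies on the way, in per cent of the stretch, is another measure.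

Which bond changes first, C2-O8 or S1-C9? The blind forecast that S1-C9 would change before C2-O8 along the path does not hold: along the path C2-O8 changes before S1-C9. In figures, C2-O8 reaches half of its change at 34% of the stretch of the path in which the bonds change, while S1-C9 reaches half of its change at 49% of that stretch.

How high is the climb? It comes out as a barrier of 41.3 kcal/mol in electronic energy above the minimum at the reactant end of the path at ωB97M-V/def2-TZVP//B3LYP-D3(BJ)/def2-SVP in the gas phase. Beside that stands a barrier of 34.3 kcal/mol in electronic energy above the minimum at the reactant end of the path at B3LYP-D3(BJ)/def2-SVP in the gas phase. The blind forecast of 33.0 kcal/mol for the barrier in electronic energy above the minimum at the reactant end of the path at B3LYP-D3(BJ)/def2-SVP in the gas phase came out 1.3 kcal/mol too low, which counts as a hit.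

Now C2-O8 and S1-C9 again. 99% into the stretch of the path in which the bonds change, the electronic energy at B3LYP-D3(BJ)/def2-SVP in the gas phase stands at 19.4 kcal/mol above the minimum at the reactant end of the path; C2-O8 is 2.52 Å long (bond order 0.01), S1-C9 is 2.68 Å long (0.11). The point at 99% of that stretch is not the path's end: its energy stands 8.9 kcal/mol above the minimum at the product end of the path. The calculation finds a reaction energy in electronic energy between the minima at the two ends of the path at B3LYP-D3(BJ)/def2-SVP in the gas phase that comes to 10.5 kcal/mol.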